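An azido group on a pyridine carbon, with the ring nitrogen right beside it: `COC(=O)c1cc[n:7][c:8]([N:1]=[N+:3]=[N-:5])c1>>COC(=O)c1cc[n:7]2[c:8](c1)[n:1][n:3][n:5]2`. As drawn, from left to right, this step is an azide-tetrazole ring closure. The reactant is a pyridine ring with two groups on it, the azido group and a methyl ester. C8 holds the azido group through N1, and N7, the ring nitrogen, is the direct neighbour of C8. The azido chain runs N1, N3, N5, with a formal plus charge on N3 and a formal minus charge on N5. The methyl ester stands on the ring carbon opposite N7, and one unsubstituted ring carbon separates that position from C8. The new bond is N7-N5, between the terminal nitrogen of the chain and the ring nitrogen. C8-N1 gains double-bond character. N3-N5 ends up as a bond inside the new ring. In the product, N7 is bonded to N5, to C8 and to its other ring carbon. The product is a fused bicycle with no formal charges: a five-membered ring of four nitrogens and one carbon shares an edge with the six-membered ring. All barriers rest on electronic energies from B3LYP-D3(BJ)/def2-SVP; the structures are the gas-phase ones throughout, and a solvent model is laid on them in single-point calculations; a barrier is counted from the reactant at its lowest located minimum. The barrier of this step is 20.8 kcal/mol in the gas phase, 20.2 kcal/mol in a conductor-like polarizable continuum model of toluene, and the shift is -0.6 kcal/mol. With 414 steps of this class counted, eight of ten shifts lie from -0.9 kcal/mol to -0.2 kcal/mol, around a median of -0.6 kcal/mol; this step, itself counted, lies within that span. Turning to a further step of this class, take 0.6 kcal/mol off its barrier in the gas phase to estimate the one in the conductor-like model of toluene, in most cases within 0.4 kcal/mol, the farthest that the span runs from its median; the margin is on the shift alone, not on how true the continuum model is; the margin of this class is larger than half of its median shift (0.4 kcal/mol against 0.6 kcal/mol): in eight of ten counted steps the barrier shifts the same way, by -0.9 kcal/mol at one end and -0.2 kcal/mol at the other. For the step at hand, 20.8 kcal/mol less 0.6 kcal/mol gives 20.2 kcal/mol, the very value computed in the conductor-like model of toluene, to the tenth; without the 0.6 kcal/mol of the rule the gap is 0.6 kcal/mol.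

How often such an estimate holds was counted on some computed cases of the class; for further cases it may hold less often.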